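Which bonds have to be made and broken in `C[C:8](=[CH2:3])[CH-:4][N+:1](Cc1ccccc1)=[CH2:6]>>C[C:8]1=[CH:4][N:1](Cc2ccccc2)[CH2:6][CH2:3]1`?

As drawn, from left to right, this step is a 1,5-electrocyclisation of a C-vinyl azomethine ylide.

What changes between the labelled atoms? C6-C3 has to be made, and it is the one new bond. No bond breaks outright: N1-C6 drops to a single bond, C8-C3 drops to a single bond, and C4-C8 rises to a double bond.

What is the reactant? In `[CH2:3]=[C:8](C)[CH-:4][N+:1](=[CH2:6])Cc1ccccc1`, an open chain, N1 bears the formal positive charge and is double-bonded to C6. C4 bears the formal negative charge and links N1 to C8, and C8 is double-bonded to C3.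

What is the product? `C[C:8]1=[CH:4][N:1](Cc2ccccc2)[CH2:6][CH2:3]1` carries no formal charges, and its five-membered ring consists of N1, C6, C3, C8 and C4.

What sits at the reacting atoms? C6 and C3 are both methylene ends, each with two hydrogens and no other substituent. The neighbour of C6, N1, carries a benzyl group. The neighbour of C3, C8, carries a methyl group. C4 has one hydrogen.

Barriers are told in electronic energy, at B3LYP-D3(BJ)/def2-SVP; each barrier stands above the reactant at its lowest located minimum; the geometries are those optimised in the gas phase, and a solvent model enters by single-point energies on them. For this step the calculation gives a barrier of 10.7 kcal/mol in a conductor-like polarizable continuum model of acetonitrile and of 10.3 kcal/mol in the SMD (solvation model based on density) continuum model of acetonitrile: the change of model shifts the barrier by -0.4 kcal/mol. In the class as counted, 169 steps, the median of the shifts is -0.5 kcal/mol, and -0.6 kcal/mol to -0.3 kcal/mol is the span of eight in ten; this step, itself counted, lies within that span. For a further step that belongs to this class, its barrier in the conductor-like model of acetonitrile less 0.5 kcal/mol stands for the one in the SMD model of acetonitrile; the margin on that is 0.2 kcal/mol (so far does the span reach from its median); no error of a continuum model is in that margin, only the spread of the shift. On the present step 10.7 kcal/mol less 0.5 kcal/mol comes out at 10.2 kcal/mol; the barrier computed in the SMD model of acetonitrile is 10.3 kcal/mol, and that leaves 0.1 kcal/mol, inside the margin; the barrier in the conductor-like model of acetonitrile, left as it is, lies 0.4 kcal/mol from the value computed in the SMD model of acetonitrile.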